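`C[C@H:1]1[CH:3]=[C:5](c2ccccc2F)[CH2:4][C:8]1=[O:7]`

Start with the groups around the carbonyl carbon C8 in the reaction as drawn: `C[C@H:1]1[CH:3]=[C:5](c2ccccc2F)[CH2:4][C:8]1=[O:7]>>C/[CH:1]=[CH:3]\[C:5](c1ccccc1F)=[CH2:4].[C-:8]#[O+:7]`. What sits next to that carbonyl? On one side stands C1, a ring carbon that bears a methyl group and one hydrogen and is a stereocentre. On the other side stands C4, a methylene group. Beyond C1 lies C3, which carries one hydrogen, and beyond C4 lies C5, which carries the fluorophenyl ring, its fluorine ortho to the bond to C5. C3 and C5 share the one double bond inside the five-membered ring. Count that ring and you get five atoms: C1, C3, C5, C4 and C8.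

Now look at the right side of the reaction. What has left? C8 and O7, as carbon monoxide. C8 has to let go of both its carbon neighbours, so C1-C8 breaks and C4-C8 breaks. No new bond joins two atoms that were apart. What becomes of the four carbons left behind? They make an open chain, C1, C3, C5, C4, and you can write its bonds straight down. C1-C3 rises to a double bond, C5-C4 rises to a double bond, and C3-C5 drops to a single bond. The methyl group stays on C1, the fluorophenyl ring stays on C5, and C4 becomes a methylene end. As drawn, the methyl group and C5 stand cis across C1-C3, and the stereocentre at C1 is gone.

How high is the pass for this loss of carbon monoxide? Each number in a solvent rests on single points at the gas-phase geometries, in electronic energy at B3LYP-D3(BJ)/def2-SVP, and is set against the gas phase; the barrier is counted from the minimum at the reactant end of the path; up to 0.5 kcal/mol counts as about the same. For this step the calculation gives a barrier of 59.1 kcal/mol in the gas phase. The conductor-like model raises the barrier by 1.7 kcal/mol in acetonitrile and raises it by 1.0 kcal/mol in toluene. SMD raises the barrier by 3.0 kcal/mol in acetonitrile and raises it by 2.5 kcal/mol in toluene. The two continuum models part most for toluene: SMD gives a barrier 1.5 kcal/mol higher than the conductor-like model. The charges are IAO charges. The labelled atoms are the ring carbons C1, C3, C5, C4 and C8 and the carbonyl oxygen O7: C1-C8 and C4-C8 break, C1-C3 and C5-C4 rise to double bonds, C3-C5 drops to a single bond, and C8-O7 goes from the double bond drawn in the ring to the triple bond drawn in carbon monoxide. Signs aside, the labelled atoms bear 0.43 e less charge at the transition state than at the reactant end of the path. In every 100 steps computed alike whose labelled atoms bear over 0.10 e less charge, signs aside, at the transition state, acetonitrile in the conductor-like model lowers the barrier in 31, raises it in 34 and leaves it about the same in 35: this step belongs to the 34 with the higher barrier; in SMD acetonitrile raises this step's barrier.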